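Start with what sits on the reacting carbons. The diene `[CH2:1]=[CH:3]/[CH:8]=[CH:9]/F` carries a fluorine on C9, while its other end, C1, is a plain methylene. The partner `C[C:4]1=[CH:2]CCC1=O` is a five-membered ring ketone whose ring double bond is C4-C2; C4 bears a methyl group and stands next to the carbonyl carbon, and C2 is the ring carbon remote from it. In the product `C[C@:4]12[CH2:1][CH:3]=[CH:8][C@H:9](F)[C@H:2]1CCC2=O` C1-C4 forms and C9-C2 forms. C3-C8 rises to a double bond, while C1-C3, C8-C9 and C4-C2 drop to single bonds. C4 ends up with four carbon neighbours.

The forecaster reasoned that the carbonyl group next to the double bond should help the addition. It thought that fluorine would polarise the diene only weakly. The forecaster argued that the methyl group on C4 would get in the way of the incoming C1, and that a double bond locked in a ring should be a poorer partner than an open one. The barrier was therefore expected to lie somewhat above that of a plain diene with a simple enone. For the energy of reaction, the forecaster reasoned that trading two pi bonds for two sigma bonds should release a good deal, and that the new ring junction and the quaternary carbon would take part of it back.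

Now the numbers need a convention: what follows is electronic energy at ωB97M-V/def2-TZVP on geometries from B3LYP-D3(BJ)/def2-SVP in the gas phase wherever nothing else is named, with each barrier counted from the separated molecules. For the exo saddle point, a ring of six reacting atoms, the calculation gives a barrier of 22.2 kcal/mol in electronic energy above the separated molecules at ωB97M-V/def2-TZVP//B3LYP-D3(BJ)/def2-SVP in the gas phase. On the height of the climb: the blind forecast of 25.0 kcal/mol for the barrier in electronic energy above the separated molecules at ωB97M-V/def2-TZVP//B3LYP-D3(BJ)/def2-SVP in the gas phase was 2.8 kcal/mol too high. The product side comes with a reaction energy in electronic energy between the separate, relaxed molecules of the two sides at ωB97M-V/def2-TZVP//B3LYP-D3(BJ)/def2-SVP in the gas phase that comes to -40.9 kcal/mol. The blind forecast of -33.0 kcal/mol for the reaction energy in electronic energy between the separate, relaxed molecules of the two sides at ωB97M-V/def2-TZVP//B3LYP-D3(BJ)/def2-SVP in the gas phase was 7.9 kcal/mol too high.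

The same saddle point can be quoted in other kinds of energy. With vibrations included, going from electronic energy to electronic energy with zero-point energy at B3LYP-D3(BJ)/def2-SVP in the gas phase raises the barrier, counted from the separated molecules, by 1.9 kcal/mol. Next, going from electronic energy to enthalpy at B3LYP-D3(BJ)/def2-SVP in the gas phase moves the barrier, counted from the separated molecules, by 0.8 kcal/mol, which counts as about the same. After that, going from electronic energy to free energy (low modes after Grimme, 1 atm) at B3LYP-D3(BJ)/def2-SVP in the gas phase raises the barrier, counted from the separated molecules, by 16.2 kcal/mol. The standard state fixes the concentration or pressure at which every species is counted, and for dissolved species the usual choice is one mole per litre. With that choice the computed value is a barrier of 36.4 kcal/mol in free energy (low modes after Grimme, 1 M) above the separated molecules at ωB97M-V/def2-TZVP//B3LYP-D3(BJ)/def2-SVP in the gas phase.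

What remains is the starting point of the count. The two partners can first settle into a complex, and from there the calculation finds a barrier of 25.9 kcal/mol in electronic energy above the complex of the two partners at ωB97M-V/def2-TZVP//B3LYP-D3(BJ)/def2-SVP in the gas phase.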